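`O=[C:2]=[CH:3]Cl.CC(C)(C)OC[CH:4]=[O:7]`

Which bonds have to be made and broken among C2, C3, C4 and O7 in `O=[C:2]=[CH:3]Cl.CC(C)(C)OC[CH:4]=[O:7]>>CC(C)(C)OC[C@H:4]1[C@H:3](Cl)[C:2](=O)[O:7]1`?

As drawn, from left to right, this step is a [2+2] cycloaddition of a ketene with a carbonyl compound to a beta-lactone.

C3-C4 forms, joining the two molecules, and C2-O7 forms as well. No bond breaks outright: C3-C2 drops to a single bond, and C4-O7 drops to a single bond.

What are the two molecules on the left? The first is chloroketene: C2 is the central ketene carbon, doubly bonded to its oxygen and to C3, and C3 carries one chlorine and one hydrogen. The second is an aldehyde, tert-butoxyacetaldehyde: C4 is the carbonyl carbon, doubly bonded to O7, and it carries one hydrogen and a methylene group bearing the tert-butoxy oxygen.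

What stands on the right? One molecule, built on a four-membered ring of three carbons and one oxygen. In it O7 is the ring oxygen, bonded to C2 and C4. C2 is the carbonyl carbon of a cyclic ester, C3 bears the chlorine, and C4 bears the tert-butoxymethyl side chain.

Which atoms are stereocentres as drawn? C3 and C4, each with four different substituents, and the drawing fixes both configurations.

The comparison is of electronic energies in the gas phase; a reaction energy is the difference between the separate, relaxed molecules of the two sides; only the level of the energy changes: the geometries are those of B3LYP-D3(BJ)/def2-SVP.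

From B3LYP-D3(BJ)/def2-SVP to B3LYP-D3(BJ)/def2-TZVP this step's reaction energy goes from -41.1 kcal/mol to -34.6 kcal/mol; that is a shift of +6.5 kcal/mol.

Within the class, over 383 counted steps, shifts run from +5.4 kcal/mol to +7.4 kcal/mol in eight cases of ten, with a median of +6.3 kcal/mol; this step, one of those counted, lies inside that span.

For a further step in this class, add 6.3 kcal/mol to its reaction energy at B3LYP-D3(BJ)/def2-SVP to estimate the one at B3LYP-D3(BJ)/def2-TZVP, allowing 1.1 kcal/mol, that span's farthest reach from its median; that margin is on the change of level alone.

This step by the rule: -41.1 kcal/mol plus 6.3 kcal/mol comes to -34.8 kcal/mol; the calculation at B3LYP-D3(BJ)/def2-TZVP has -34.6 kcal/mol; 0.2 kcal/mol apart, inside the margin.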